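Notes to self on this one. What the forecaster could see: the structures and which bonds change. What it could not see: any number from the calculation.

The step as drawn: `c1ccc(cc1)C1CCN(CC1)C[C@@H:6]([O:5][C:2](=[O:9])C)[CH2:4]c1cc2ccccc2cc1>>[OH:9][C:2](C)=[O:5].C(N1CCC(c2ccccc2)CC1)/[CH:6]=[CH:4]/c1cc2ccccc2cc1`

This is a loss of acetic acid from an acetate.

Reading the reactant: C2 is the acetate carbon, bonded to O9 and O5. O5 links C2 to C6. C6 also carries C4 and a methylene group on the ring nitrogen. C4 carries H4 and the naphthalene ring. Reading the products: O9-H4 forms, while O5-C6 and C4-H4 break. C2-O9 becomes a single bond, C2-O5 turns into a double bond, and C6-C4 becomes double.

The forecaster pictured a polarised transition state, with positive charge on C6 and negative charge on the departing acetate fragment. It reasoned that carbon-oxygen cleavage would outpace proton transfer in this kind of step. It argued that a secondary C6 should support the developing positive charge and favour a long O5-C6 bond. The forecaster judged the aminomethyl group on C6 to have a small net effect. For the other end of the molecule, the forecaster thought that the naphthyl ring should make the benzylic H4 acidic, and that the forming double bond should gain conjugation with that ring. It expected both effects to lower the barrier and to put H4 somewhat nearer O9 than C4. On the height of the barrier, the forecaster reasoned that simple alkyl acetates would need very high temperatures, and that the secondary centre and the benzylic hydrogen should each take something off that barrier.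

Now the calculation.

Behind energies and structures stands the neural network potential OrbMol v2. The potential aims to copy ωB97M-V in def2-TZVPD. A small network taught on similar steps at the potential's target DFT level corrected the electronic energies.

Counting starts at the minimum on the reactant side, with gas-phase free energy (low modes treated after Grimme, 1 atm and 298 K).

In the calculation the step has a 40.4 kcal/mol barrier. The path began from a single starting conformer.

The blind guess of 40.0 kcal/mol for the barrier proved 0.4 kcal/mol too low.

The step also carries an energy of reaction of 3.7 kcal/mol, between the two end minima, where the products stay together as one complex.

On to the bonds.

The bond orders are of Wiberg's kind, computed with GFN2-xTB.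

Around C2, the saddle point shows a bond order of 1.42 for C2-O9 at the saddle point and a bond order of 1.48 for C2-O5. The new double bond between the two carbons appears there as a bond order of 1.35 for C6-C4.

Then the bond that gives up H4. The reactant has C4-H4 at 1.09 Å at the start of the path. The saddle point has a bond order of 0.41 for C4-H4 in the transition structure and a C4-H4 distance of 1.34 Å at the saddle point.

H4 has a new partner on the acid side. In the product, the former H4 is bonded to O9, with an O9-H4 distance of 0.98 Å at the end of the path. The saddle point has a bond order of 0.38 for O9-H4 at the saddle and an O9-H4 distance of 1.28 Å at the saddle point.

The forecast of 1.25 Å for O9-H4 proved 0.03 Å too short.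

The remaining bond is O5-C6. The reactant has O5-C6 of length 1.45 Å at the path's reactant end. The saddle point has a bond order of 0.34 for O5-C6 in the transition structure and an O5-C6 distance of 1.95 Å in the transition state.

The guess of 2.15 Å for O5-C6 came out 0.20 Å too long. Thermal terms stem from the potential without the correction.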